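Only the drawing can be trusted before any number arrives: `C[S@:8](=[O:1])[S:5][CH2:3]c1ccc(F)cc1>>C[S:8][OH:1].Fc1ccc([CH:3]=[S:5])cc1`. S8 carries the methyl group and O1, and it is bonded to S5. S5 is bonded to C3, which carries H3 and a fluorophenyl ring. Which bonds must change? H3-O1 forms, while H3-C3 and S5-S8 break. C3-S5 rises to a double bond, and S8-O1 drops to a single bond. At the transition state the reacting atoms form a ring of five atoms.

As drawn, from left to right, this step is a syn elimination of a thiosulfinate over five centres, giving a thiocarbonyl compound and a sulfenic acid.

What would the structures alone suggest about the barrier? The forecaster reasoned that the cost should lie in the partial breaking of H3-C3 and in the geometry of the small ring. The forecaster reasoned that a long and weak S5-S8 should ease the cleavage. The aryl ring on C3 should also help by delocalising the forming thiocarbonyl. The forecaster expected a barrier somewhat below that of an ordinary sulfoxide elimination.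

And the energy of the step itself? The forecaster thought the new carbon-sulfur pi bond would be weak. It reasoned that the bonds gained would only partly repay the sulfur-sulfur and carbon-hydrogen bonds lost. Conjugation of the thiocarbonyl with the aryl ring should help a little. The forecaster expected an uphill step.

Every energy needs its terms stated: unless the sentence names something else, read every energy as electronic energy at ωB97M-V/def2-TZVP on geometries from B3LYP-D3(BJ)/def2-SVP in the gas phase and every barrier as measured from the reactant at its lowest located minimum. How high is the saddle point? The calculation finds a 26.4 kcal/mol barrier at ωB97M-V/def2-TZVP//B3LYP-D3(BJ)/def2-SVP in the gas phase, in electronic energy, above the reactant at its lowest located minimum. The blind forecast of 28.0 kcal/mol for the barrier in electronic energy above the reactant at its lowest located minimum at ωB97M-V/def2-TZVP//B3LYP-D3(BJ)/def2-SVP in the gas phase proved 1.6 kcal/mol too high, which counts as a hit.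

A sceptic asks next what that figure depends on. What do other levels give? On the computed structures, level after level on the same structures (the saddle point and the minima on both sides, from B3LYP-D3(BJ)/def2-SVP), the barrier in electronic energy above the reactant at its lowest located minimum in the gas phase reads 15.4 kcal/mol at B3LYP-D3(BJ)/def2-SVP, 20.1 kcal/mol at B3LYP-D3(BJ)/6-31G(d), 21.1 kcal/mol at M06-2X/6-31G(d), 19.0 kcal/mol at ωB97X-D/def2-SVP and 26.4 kcal/mol at ωB97M-V/def2-TZVP. Each change can be taken singly. In electronic energy in the gas phase, the change from B3LYP-D3(BJ)/def2-SVP to B3LYP-D3(BJ)/6-31G(d)//B3LYP-D3(BJ)/def2-SVP raises the barrier, counted from the reactant at its lowest located minimum, by 4.7 kcal/mol. The next comparison concerns another functional: in electronic energy in the gas phase, the change from B3LYP-D3(BJ)/def2-SVP to M06-2X/6-31G(d)//B3LYP-D3(BJ)/def2-SVP raises the barrier, counted from the reactant at its lowest located minimum, by 5.7 kcal/mol. The third comparison runs the same way: in electronic energy in the gas phase, the change from B3LYP-D3(BJ)/def2-SVP to ωB97X-D/def2-SVP//B3LYP-D3(BJ)/def2-SVP raises the barrier, counted from the reactant at its lowest located minimum, by 3.6 kcal/mol.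

What of a surrounding medium? Going from the gas phase to a conductor-like polarizable continuum model of acetonitrile at B3LYP-D3(BJ)/def2-SVP, in electronic energy, moves the barrier, counted from the reactant at its lowest located minimum, by 0.1 kcal/mol: the two values count as about the same. The second model of that solvent comes next: going from the gas phase to the SMD (solvation model based on density) continuum model of acetonitrile at B3LYP-D3(BJ)/def2-SVP, in electronic energy, moves the barrier, counted from the reactant at its lowest located minimum, by 0.5 kcal/mol: the two values count as about the same. The other solvent remains to be checked: going from the gas phase to a conductor-like polarizable continuum model of toluene at B3LYP-D3(BJ)/def2-SVP, in electronic energy, moves the barrier, counted from the reactant at its lowest located minimum, by 0.1 kcal/mol: the two values count as about the same. Going from the gas phase to the SMD (solvation model based on density) continuum model of toluene at B3LYP-D3(BJ)/def2-SVP, in electronic energy, moves the barrier, counted from the reactant at its lowest located minimum, by 0.5 kcal/mol: the two values count as about the same.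

Where does the step lead? The path has a reaction energy of 13.2 kcal/mol at ωB97M-V/def2-TZVP//B3LYP-D3(BJ)/def2-SVP in the gas phase, in electronic energy, between the minima at the two ends of the path. It also shows a reaction energy of 2.5 kcal/mol at B3LYP-D3(BJ)/def2-SVP in the gas phase, in electronic energy, between the minima at the two ends of the path. The calculation adds a reaction energy of 18.4 kcal/mol at ωB97M-V/def2-TZVP//B3LYP-D3(BJ)/def2-SVP in the gas phase, in electronic energy, between the separate, relaxed molecules of the two sides. The blind forecast of 9.0 kcal/mol for the reaction energy in electronic energy between the separate, relaxed molecules of the two sides at ωB97M-V/def2-TZVP//B3LYP-D3(BJ)/def2-SVP in the gas phase proved 9.4 kcal/mol too low.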